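How high is the barrier of this step, and where do I start counting it?

Begin with the groups on the reacting atoms in `CC[N-:8]/[N+:4](C)=[N:6]/C.N#CC[C:7]#[CH:9]>>CC[N:8]1[N:4](C)[N:6](C)[C:7](CC#N)=[CH:9]1`. N8 carries an ethyl group and the negative charge. N4 in the middle carries a methyl group and the positive charge, and N6 carries a methyl group. On the other molecule, C7 carries the cyanomethyl group and C9 carries a hydrogen. N6-C7 and N8-C9 are the two new bonds, and they close a ring of five atoms.

As drawn, from left to right, this step is a 1,3-dipolar cycloaddition of an azimine to an alkyne.

The forecaster reasoned that the dipole should be electron rich with its negative charge largely on N8. It reasoned that the highest occupied orbital of the dipole should lie high and should donate into the empty pi orbital of the alkyne. The forecaster reasoned that the cyanomethyl group should pull density out of the triple bond and should help that donation. From that picture the forecaster guessed a figure for the barrier. For the reaction energy, the forecaster reasoned that two new sigma bonds should replace one alkyne pi bond and the pi system of the dipole. It expected part of the driving force to be lost because adjacent lone pairs on the three ring nitrogens should repel. The forecaster concluded that the step should release energy and should keep back part of the usual driving force.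

Now to the calculation. For everything that comes next, the level is ωB97M-V/def2-TZVP//B3LYP-D3(BJ)/def2-SVP in the gas phase, the energies are given in electronic energy and a barrier is counted from the separated molecules, unless something else is named. Counted that way, the saddle point stands at a 15.8 kcal/mol barrier above the separated molecules, in electronic energy at ωB97M-V/def2-TZVP//B3LYP-D3(BJ)/def2-SVP in the gas phase. The blind forecast of 13.0 kcal/mol for the barrier in electronic energy above the separated molecules at ωB97M-V/def2-TZVP//B3LYP-D3(BJ)/def2-SVP in the gas phase lies 2.8 kcal/mol under the calculated value.

The two molecules can also meet in a complex, and that minimum gives a second starting point. From there the calculation gives a 21.7 kcal/mol barrier above the complex of the two partners, in electronic energy at ωB97M-V/def2-TZVP//B3LYP-D3(BJ)/def2-SVP in the gas phase. How far apart do the two zeros lie? Counted from the complex of the two partners the barrier in electronic energy at B3LYP-D3(BJ)/def2-SVP in the gas phase is 8.5 kcal/mol higher than counted from the separated molecules. The depth of the complex is no sharp number here: in a double-zeta basis close partners borrow each other's basis functions, and that lowers both the complex and the transition state by a few kcal/mol against the separated molecules.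

Next, hold the structures fixed and change the level. Keeping the structures of the saddle point and of the minima on both sides as B3LYP-D3(BJ)/def2-SVP gave them, the barrier in electronic energy above the separated molecules in the gas phase is 11.2 kcal/mol at B3LYP-D3(BJ)/def2-SVP, 15.5 kcal/mol at B3LYP-D3(BJ)/def2-TZVP, 16.2 kcal/mol at M06-2X/def2-TZVP, 18.2 kcal/mol at ωB97X-D/def2-TZVP and 15.8 kcal/mol at ωB97M-V/def2-TZVP. Step by step against the first entry of that list, in electronic energy in the gas phase, the change from B3LYP-D3(BJ)/def2-SVP to B3LYP-D3(BJ)/def2-TZVP//B3LYP-D3(BJ)/def2-SVP raises the barrier, counted from the separated molecules, by 4.3 kcal/mol. Likewise, in electronic energy in the gas phase, the change from B3LYP-D3(BJ)/def2-SVP to M06-2X/def2-TZVP//B3LYP-D3(BJ)/def2-SVP raises the barrier, counted from the separated molecules, by 5.0 kcal/mol. The third comparison runs the same way: in electronic energy in the gas phase, the change from B3LYP-D3(BJ)/def2-SVP to ωB97X-D/def2-TZVP//B3LYP-D3(BJ)/def2-SVP raises the barrier, counted from the separated molecules, by 7.0 kcal/mol.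

Last comes the ring itself. The path shows a -43.3 kcal/mol reaction energy between the minima at the two ends of the path, in electronic energy at B3LYP-D3(BJ)/def2-SVP in the gas phase. The same path has a -45.3 kcal/mol reaction energy between the minima at the two ends of the path, in electronic energy at ωB97M-V/def2-TZVP//B3LYP-D3(BJ)/def2-SVP in the gas phase. The step carries a -56.6 kcal/mol reaction energy between the separate, relaxed molecules of the two sides, in electronic energy at ωB97M-V/def2-TZVP//B3LYP-D3(BJ)/def2-SVP in the gas phase. The blind forecast of -50.0 kcal/mol for the reaction energy in electronic energy between the separate, relaxed molecules of the two sides at ωB97M-V/def2-TZVP//B3LYP-D3(BJ)/def2-SVP in the gas phase lies 6.6 kcal/mol over the calculated value.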